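`C/[N:3]=[CH:9]/[O:1][C:6](=O)c1cccc(Cl)c1>>C[N:3]([CH:9]=[O:1])[C:6](=O)c1cccc(Cl)c1`

`C/[N:3]=[CH:9]/[O:1][CH:6]=O>>C[N:3]([CH:9]=[O:1])[CH:6]=O`

One class holds both reactions shown: taken from left to right as drawn, either one is a Mumm rearrangement.

Same reacting core in both reactions, and I want it straight in my notes: on the left-hand side a methyl group sits on N3, N3 is double-bonded to C9, C9 carries one hydrogen and a single bond to O1, and O1 is single-bonded to the carbonyl carbon C6. On the right-hand side N3 is a nitrogen with three single bonds, to the methyl carbon, to C9 and to C6, and O1 is the carbonyl oxygen of C9, which makes C9 a formyl carbon. Bond changes, told once for both members: N3-C6 forms and O1-C6 breaks. C9-O1 rises to a double bond. C9-N3 drops to a single bond. The one group changed is the one on C6: a 3-chlorophenyl ring in the 3-chlorophenyl member, a lone hydrogen atom in the hydrogen member. On both sides it is bound directly to C6, an atom whose bonds change. On the left-hand side that puts it two bonds from O1, on the right-hand side two bonds from N3. The chlorine of the 3-chlorophenyl member stands on the ring, meta to the ring carbon bound to C6 and four bonds from C6.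

The structures of reactants and products were optimised once, in the gas phase, and both media use them; two reaction energies within 1.0 kcal/mol of each other are too close to call; otherwise the more negative one is named as the lower; what is compared throughout is the electronic reaction energy at B3LYP-D3(BJ)/def2-SVP; a reaction energy is, for both members, the difference between the reactant and the product, each at its lowest located minimum, left-hand side subtracted from right-hand side.

In the gas phase the reaction energy of the 3-chlorophenyl member is -19.3 kcal/mol and that of the hydrogen member -23.0 kcal/mol; the two differ by 3.7 kcal/mol, with the hydrogen member the lower.

For the reaction energy in a conductor-like polarizable continuum model of toluene the calculation returns -20.0 kcal/mol for the 3-chlorophenyl member and -24.0 kcal/mol for the hydrogen member: the hydrogen member is lower in reaction energy by 4.0 kcal/mol.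

Subtracting the 3-chlorophenyl member's reaction energy from the hydrogen member's gives the energy of a formal exchange: the hydrogen member's reaction forwards, the 3-chlorophenyl member's backwards.

Between the gas phase and the conductor-like model of toluene the shifts in reaction energy are -0.7 kcal/mol for the 3-chlorophenyl member, -1.0 kcal/mol for the hydrogen member; that takes the difference from -3.7 kcal/mol to -4.0 kcal/mol: a change of 0.3 kcal/mol.

From 109 reactions of this class 136 pairs were formed and counted: a pair's difference changes by a median of 0.3 kcal/mol, against 0.5 kcal/mol for a reaction energy alone, both as sizes; in eight pairs out of ten the change is 0.6 kcal/mol or less; 96 pairs can be ranked in the gas phase, and in the conductor-like model of toluene the ranking is unchanged in 93, reversed in none and lost, as too close, in 3; this pair was itself counted.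

In the case of one more pair from this class, the difference in the gas phase serves as the estimate in the conductor-like model of toluene, to within 0.6 kcal/mol eight times out of ten; the lower member stays the lower in 93 of 96 pairs that can be ranked; single reaction energies are shifted more, but less than twice as much: 0.5 kcal/mol against 0.3 kcal/mol in the median; agreement between the two settings is counted; the accuracy of the continuum model is a separate matter.

Carried over unchanged, this pair's difference would be off by 0.3 kcal/mol, within the 0.6 kcal/mol allowed; the ranking is the same both times: the hydrogen member lies lower in the gas phase and in the conductor-like model of toluene.

How often such an estimate holds was counted on some computed cases of the class; for further cases it may hold less often.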